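The bonds that change can be read off the labelled reaction `CO[CH2:2][NH:5][NH:6][C:1](N)=O>>[H]/[N:6]=[NH+:5]\[CH-:2]OC.N[CH:1]=O`. The reactant is a semicarbazide whose outer hydrazine nitrogen bears a methoxymethyl group; the products are formamide and a methoxy-substituted chain of carbon and two nitrogens, drawn with a carbanion beside a cationic nitrogen. C1-H2 forms, while C2-H2 and N6-C1 break. In the calculation, where the path ends, the product molecules lie side by side in one complex.

Atom by atom, the IAO charge, at B3LYP-D3(BJ)/def2-SVP, in e at the reactant end of the path, then at the transition state, then at the product end: C2 0.07, 0.09, 0.04; H2 0.10, 0.05, 0.08; C1 0.49, 0.34, 0.31; N6 -0.28, -0.42, -0.54; N5 -0.29, -0.12, 0.00. N6 is the hydrazine nitrogen bonded to the carbonyl carbon C1 of the urea group, and on the way to the transition state N6 and C1 have become more negative by 0.14 e and 0.15 e: the two largest such shifts among the named atoms. N5 is the other hydrazine nitrogen, placed between N6 and the methylene carbon that carries the methoxy group; among the named atoms N5 has become more positive by 0.17 e on the way to the transition state, more than any other. Of the whole shift in charge on the named atoms the larger part lies before the transition state.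

Once more in the order reactant end of the path, transition state, product end, the bonds that change have these Wiberg orders (IAO basis, at B3LYP-D3(BJ)/def2-SVP): C1-H2 0.00, 0.55, 0.89; C2-H2 0.92, 0.35, 0.00; N6-C1 1.12, 0.39, 0.00; C2-N5 1.02, 1.25, 1.46. In the drawing N5-N6 also changes, from single to double, while C2-N5 is drawn single on both sides and rises only in its computed order. A synchronicity of 1 would mean that the bonds that form or break (C1-H2, C2-H2 and N6-C1) have all gone through the same share of their change in bond order at the transition state; it is 0.98, and the bonds that only change their order are not counted in it. C1 is the atom at which the new bond to hydrogen and the departing bond to nitrogen meet. Reactant end of the path, transition state, product end: in that order, the sum of the Wiberg orders of the changing bonds that end at one atom: C1 (C1-H2 and N6-C1): 1.12, 0.94, 0.89, the transition state's neither the lowest nor the highest of the three by as much as 0.10. For this transfer of H2 from the methylene carbon to the carbonyl carbon, the computed path has a barrier in electronic energy above the minimum at the reactant end of the path at ωB97M-V/def2-TZVP//B3LYP-D3(BJ)/def2-SVP in the gas phase that comes to 76.8 kcal/mol.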